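In `COc1cccc(/[N:8]=[CH:6]/[O:7][c:1]2ccccc2)c1>>COc1cccc([N:8]([CH:6]=[O:7])[c:1]2ccccc2)c1`, O7 bears an unsubstituted phenyl group through its ring carbon C1, N8 bears a phenyl ring with a methoxy group meta to the nitrogen, and C6 between them bears one hydrogen. The step drawn here, read from left to right, is a Chapman rearrangement. The molecule on the left is an aryl formimidate: C6 is joined to O7 by a single bond and to N8 by a double bond. O7 has two neighbours, C6 and C1, and C1 is a ring carbon whose two ring neighbours each bear a hydrogen. N8 carries no hydrogen; its neighbours are C6 and a ring carbon of the methoxy-bearing ring. That ring has hydrogen at both positions ortho to N8 and at the position para to it, and the methoxy group is its one substituent besides N8. The phenyl ring on O7 has no substituent beyond O7. Neither side of the reaction carries a formal charge, and both sides hold the same atoms, so the step is an isomerisation of one molecule. Four bonds change between the two sides. C1-O7 breaks and C1-N8 forms, so the phenyl group ends on nitrogen. O7-C6 rises to a double bond and C6-N8 drops to a single bond. The product is a formamide: N8 now bears three carbon substituents, C1, C6 and the methoxy-bearing ring, and C6 bears its hydrogen and a carbonyl oxygen, O7. Both barriers count from the reactant at its lowest located minimum, at B3LYP-D3(BJ)/def2-SVP in the gas phase, with geometries and harmonic frequencies of that level; in this class one molecule passes through the saddle point. Added here is the change in zero-point energy, the energy that a molecule's vibrations keep even at absolute zero. This reaction's barrier: 44.1 kcal/mol in electronic energy, 42.1 kcal/mol with zero-point energy; the correction is -2.0 kcal/mol. 127 reactions of the class are counted: their median correction is -1.7 kcal/mol, and four of five run from -1.9 kcal/mol to -1.4 kcal/mol. Among these reactions a correction of -1.7 kcal/mol brought the electronic barrier to the one with zero-point energy, within a margin of 0.3 kcal/mol, in at least four cases in five. What the median correction gives here, 42.4 kcal/mol, misses the computed 42.1 kcal/mol by 0.3 kcal/mol: inside the margin.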